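`C[S@:8](=O)Cc1ccccc1.C[C:3](=[O:5])[O:9][OH:2]`

How far apart do two kinds of calculation put the barrier of a step like this one, and what should I allow for on the next of its kind?

Start with what stands at the reacting atoms. Sulfur S8 in benzyl methyl sulfoxide, `C[S@](=O)Cc1ccccc1`, carries a methyl group, a benzyl group and one oxygen, and the drawing marks it as a stereocentre. In peracetic acid, `C[C:3](=[O:5])[O:9][OH:2]`, the peroxide link O2-O9 joins O2, which carries the hydrogen H2, to O9 on the acyl carbon C3. That carbon also bears a methyl group and the carbonyl oxygen O5. With its labels, the step is drawn as `C[S@:8](=O)Cc1ccccc1.C[C:3](=[O:5])[O:9][OH:2]>>C[S@:8](=O)(Cc1ccccc1)=[O:2].C[C:3]([OH:5])=[O:9]`.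

As drawn, from left to right, this step is an oxidation of a sulfoxide to a sulfone by a peracid. The barrier is computed for the neutral sulfoxide and the neutral peracid in the gas phase, so it gives no rate, and this step alone does not show how a sulfoxide compares with its sulfide.

Now take the bonds between the named atoms. The peroxide bond O2-O9 breaks, and O2 passes to the sulfur, where the new bond S8-O2 forms. O2 gives up its hydrogen as well: O2-H2 breaks, and H2-O5 forms on the carbonyl oxygen of the peracid. Within the acyl group, C3-O5 drops to a single bond and O9-C3 rises to a double bond. In the new sulfone, S8 bears two oxygens beside its methyl and benzyl groups, and in acetic acid, C3 now bears the hydroxyl oxygen O5 and the carbonyl oxygen O9.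

Barriers from the separated molecules, in electronic energy, in the gas phase, on geometries optimised at B3LYP-D3(BJ)/def2-SVP. This step's barrier reads 5.1 kcal/mol at B3LYP-D3(BJ)/def2-SVP and 6.3 kcal/mol at B3LYP-D3(BJ)/def2-TZVP, a move by +1.2 kcal/mol. In its class, 44 steps computed alike, the same change comes to +1.0 kcal/mol in the median and to between +0.3 kcal/mol and +1.9 kcal/mol in eight of ten: this step lies inside that span. What to allow for on a next step of this class computed alike: 0.9 kcal/mol around the barrier at B3LYP-D3(BJ)/def2-SVP with the class's median added, as in eight of ten or more of these steps. Left as it stands, this step's 5.1 kcal/mol at B3LYP-D3(BJ)/def2-SVP lies 1.2 kcal/mol from its barrier at B3LYP-D3(BJ)/def2-TZVP; once the median is added the distance is 0.2 kcal/mol (the sum: 6.1 kcal/mol): within the allowance. The 44 steps counted include this step.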